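`COC(OC)[CH2:5][OH:1].C1CC1[N:9]=[CH2:2]`

Start with the alcohol partner. Its carbon C5 carries the hydroxyl group, whose oxygen is O1 and whose hydrogen is H1, and C5 also carries H5 and one other hydrogen. The remaining bond of C5 goes to a carbon that bears two methoxy groups and one hydrogen. The other partner is an imine. Its nitrogen N9 is double-bonded to the methylene end C2, and N9 also carries a cyclopropyl ring. C2 bears two hydrogens and no other group.

Written with labels, the reaction as drawn is `COC(OC)[CH2:5][OH:1].C1CC1[N:9]=[CH2:2]>>COC(OC)[CH:5]=[O:1].C1CC1[NH:9][CH3:2]`.

As drawn, from left to right, this step is an uncatalysed transfer of two hydrogens from an alcohol to an imine.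

Reading the two sides against each other gives the bonds. H5 moves from C5 to C2, so H5-C5 breaks and H5-C2 forms. H1 moves from O1 to N9, so O1-H1 breaks and H1-N9 forms. That makes two bonds that form and two that break. C5-O1 rises to a double bond, and C2-N9 drops to a single bond. C2 becomes a methyl group on N9, and N9 keeps the cyclopropyl ring. The two methoxy groups keep their bonds as drawn.

For the energies that come, the level is B3LYP-D3(BJ)/def2-SVP in the gas phase, the energies are given in electronic energy and a barrier is counted from the complex of the two partners, unless something else is named. Bond orders come in as well: by bond order is meant the Wiberg bond order in the IAO basis.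

The atoms to watch are the two moving hydrogens, H5 and H1, each with a giver and a receiver: C5 and C2 for H5, O1 and N9 for H1. With these in view, at 25% of the stretch of the path in which the bonds change, the electronic energy at B3LYP-D3(BJ)/def2-SVP in the gas phase is 20.5 kcal/mol above the complex of the two partners, with H5-C2 at 1.72 Å (bond order 0.10), H1-N9 at 1.47 Å (0.22), H5-C5 at 1.12 Å (0.83), O1-H1 at 1.01 Å (0.65).

Where on this stretch does the transition state lie? The transition state is reached at 48% of the stretch of the path in which the bonds change.

How far have the four forming and breaking bonds come there? The four forming and breaking bonds have made 53% of their change in bond order at the transition state, on average: by that measure (under 40% early, over 60% late) it is central; where it lies on the way, in per cent of the stretch, is another measure.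

How high is that point? In the calculation, the climb comes out as a 33.1 kcal/mol barrier above the complex of the two partners, in electronic energy at B3LYP-D3(BJ)/def2-SVP in the gas phase. Beside it stands a 40.1 kcal/mol barrier above the complex of the two partners, in electronic energy at ωB97M-V/def2-TZVP//B3LYP-D3(BJ)/def2-SVP in the gas phase.

The path has a single stage.

Now turn to C2 and N9, the two atoms receiving the hydrogens, and to C5 and O1, the two atoms giving them up. For these four atoms, at 73% of the stretch of the path in which the bonds change, the electronic energy at B3LYP-D3(BJ)/def2-SVP in the gas phase is 21.3 kcal/mol above the complex of the two partners, with H5-C2 at 1.15 Å (bond order 0.78), H1-N9 at 1.02 Å (0.82), H5-C5 at 1.68 Å (0.15), O1-H1 at 1.68 Å (0.08).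

At 73% of that stretch the path is not yet at its end: the energy there lies 16.9 kcal/mol above the minimum at the product end of the path. The calculation gives a reaction energy of 4.4 kcal/mol between the minima at the two ends of the path, in electronic energy at B3LYP-D3(BJ)/def2-SVP in the gas phase.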